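In `CN(C)C(=O)C[C@:4]1([N:2](C)C)[N:5]=[N:7]1>>CN(C)C(=O)C[C:4][N:2](C)C.[N:5]#[N:7]`, the reacting carbon C4 carries a dimethylamino group through N2 and a methylene group that links it to a dimethylamide group. As drawn, from left to right, this step is a loss of dinitrogen from a diazirine to a carbene. The reactant `CN(C)C(=O)C[C:4]1([N:2](C)C)[N:5]=[N:7]1` is built around a three-membered ring of C4, N5 and N7, with a double bond between the two ring nitrogens. C4 is the one carbon of this ring and bears no hydrogen: its four bonds run to N5, N7, N2 and the methylene carbon. N5 and N7 carry no substituents; each is bonded within the ring to C4 and to the other. N2 stands outside the ring, directly on C4, and holds two methyl groups. The methylene carbon holds two hydrogens and stands between C4 and the carbonyl carbon of the amide. The amide nitrogen also holds two methyl groups and is separated from C4 by three bonds. No atom is drawn with a formal charge on either side of the arrow. Two bonds break, C4-N5 and C4-N7, and both belong to the ring. The N5-N7 bond rises to a triple bond in the same step, and these two atoms leave as `N#N`, a separate molecule. The other product, `C[N:2](C)[C:4]CC(=O)N(C)C`, has no ring: C4 is now the carbene carbon and bears two substituents, N2 and the methylene carbon. The carbonyl group, the amide nitrogen and all four methyl groups are drawn unchanged across the arrow. B3LYP-D3(BJ)/def2-SVP for energies, geometries and harmonic frequencies alike, an ideal gas at 298.15 K and 1 atm; in this class one molecule passes through the saddle point, and barriers count from the reactant at its lowest located minimum. Added here are the changes in zero-point energy and thermal enthalpy and the entropy term, which is minus the temperature times the change in entropy. A correction of -2.4 kcal/mol leads from 16.3 kcal/mol in electronic energy to 13.9 kcal/mol in free energy. The entropy term alone comes to -1.0 kcal/mol: a single molecule keeps its translation and nearly all its rotation on the way to the saddle point. 53 reactions of the class are counted: their median correction is -2.1 kcal/mol, and four of five run from -2.8 kcal/mol to -1.3 kcal/mol; here it lies inside that range. Taking 2.1 kcal/mol off the electronic barrier of each of these reactions gave the one in free energy to within 0.8 kcal/mol in at least four cases in five: the margin to keep. What the median correction gives here, 14.2 kcal/mol, misses the computed 13.9 kcal/mol by 0.3 kcal/mol: inside the margin.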